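`[RhH2+:7]<-1(<-[P:6](C)(C)C)(<-[P:4](C)(C)C)(<-[CH2:8]=[CH:5]1[C@@H]1N(c2ccc(cc2C(C1)=O)Cl)C(=[O:1])OC)<-[OH:3]C`

The organic partner is a vinyl group, C5 and C8, on the ring carbon next to the carbamate nitrogen of a chlorinated dihydroquinolinone, and it is bound side-on to Rh7 through both carbons. The step reads: `[RhH2+:7]<-1(<-[P:6](C)(C)C)(<-[P:4](C)(C)C)(<-[CH2:8]=[CH:5]1[C@@H]1N(c2ccc(cc2C(C1)=O)Cl)C(=[O:1])OC)<-[OH:3]C>>[RhH+:7](<-[P:4](C)(C)C)(<-[OH:3]C)(<-[P:6](C)(C)C)[C@H:5]([C@@H]1N(C(OC)=[O:1])c2ccc(Cl)cc2C(C1)=O)[CH3:8]`

The change drawn is an insertion of an alkene into one rhodium-hydrogen bond of a cationic dihydride. At the start Rh7 carries two trimethylphosphine ligands and methanol. The energies and geometries come from a neural network potential, OrbMol v2. The whole holds a single positive charge overall, and no counterion was included. At the start the alkene is already lined up with the bond from Rh7 to H7. C8-H7 forms, and Rh7-H7 and Rh7-C8 pass into an agostic contact. After the step C5 carries the ring and C8 has become a methyl group.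

The forecaster, who had the kind of step, the drawing and a short note on the start and no number, took the metal for a cationic, electron-poor centre, held by strongly donating phosphines and a weakly bound methanol. It judged H7 mobile, the more so if H7 sat opposite a weak donor (a mistake, since it is a strong donor opposite that loosens a hydride) or felt the pull of the other hydride, and with the alkene already aligned it looked for little reorganization and a low barrier of the kind met in migratory insertion at a cationic centre. It sent H7 to C8 with the metal staying on C5, which gave a secondary alkyl whose ring substituent crowded the phosphines and took back part of the gain from the bonds traded. The lost alkene donation left the product formally unsaturated, but it thought a beta-agostic contact from the new methyl group, or O1 moving toward the metal, would recover some stabilization, and it settled on a mildly exothermic step. It placed the saddle point early to central, with the hydride still largely on the metal as it bridged toward C8.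

OrbMol v2 was fitted to ωB97M-V/def2-TZVPD, and a small network taught at this level on like steps corrected the electronic energies. Electronic energies include no zero-point energy, while a hydrogen moves in this step. Barriers start from the starting form, as gas-phase electronic energy. The path crosses a saddle point 2.1 kcal/mol above the start. A single initial conformer lies behind the barrier. The forecast of 8.0 kcal/mol for the barrier was 5.9 kcal/mol too high. The end lies 3.3 kcal/mol below the start. The same path gives 5.4 kcal/mol for the reverse step. The forecast of -5.0 kcal/mol for the end minus the start proved 1.7 kcal/mol too low. One barrier of the step, forward or back, is near the error of the method.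

The geometries follow the transfer of H7. Rh7-H7 runs from 1.57 Å before the step to 1.61 Å at the saddle point and to 1.83 Å after the step. The forecast of 1.68 Å for Rh7-H7 in the transition structure was 0.07 Å too long. Before the step Rh7-C8 is 2.26 Å, at the saddle point 2.24 Å, after the step 2.31 Å. After the step C8-H7 comes to 1.19 Å. No length is given for C8-H7 in the transition state, where the method is less sure. It is not drawn, but at the end H7 and C8 are still held by Rh7, an agostic contact. C5-C8 is 1.38 Å before the step, 1.42 Å at the saddle point and 1.49 Å after the step. Rh7-C5 is 2.17 Å in the transition structure and 2.08 Å after the step. Rh7-P6 runs from 2.39 Å through 2.34 Å in the transition structure to 2.25 Å. Rh7-P4 comes to 2.31 Å at the saddle point, against 2.28 Å before the step and 2.37 Å after the step. H3 is the hydroxyl hydrogen of methanol and O1 the carbonyl oxygen of the carbamate. The distance H3···O1 stays at 1.7 Å throughout. Forms with the ligands rearranged were not computed. Only this step of the cycle was computed.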